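`N[N:3](N)[CH2:6][CH:9](O)[OH:7]`

Let us start with what is on the board. C9 carries two hydroxyl groups, one of them O7, and the neighbouring methylene carbon C6 carries N3, which bears two amino groups of its own. The step we want to think through is `N[N:3](N)[CH2:6][CH:9](O)[OH:7]>>N[N:3](N)[C@H:9](O)[CH2:6][OH:7]`. Comparing the two sides, we see that C9-N3 forms and C6-O7 forms, while C9-O7 breaks and C6-N3 breaks. N3 and O7 trade places between the two carbons, and no bond to hydrogen changes. The reacting atoms form a ring of four atoms at the transition state.

From the structures one would expect the loosening of C9-O7 to be the cheapest motion. The forecaster reasoned that the lone pair of the second hydroxyl on C9 should stabilize positive charge as that bond stretches. The forecaster pictured N3 swinging toward C9 while still holding C6, and it expected a bridge between the two carbons. Only then would O7 swing back to C6, and C6-N3 would give way. The forecaster concluded that C9-O7 should change before C9-N3. The path should run through one transition state in two stages, with O7 leaving C9 as N3 bridges and then opening the bridge at C6. The forecaster judged that this transition state should be central, since a bridged arrangement would be neither reactant-like nor product-like. The forecaster reasoned that two bonds would have to break against only partial compensation from the second hydroxyl and the lone pair on N3, and it expected a high barrier.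

Now we need numbers, so we fix our terms: energies are given in electronic energy at B3LYP-D3(BJ)/def2-SVP in the gas phase, unless something else is named, and a barrier is counted from the minimum at the reactant end of the path. Likewise, by bond order is meant the Wiberg bond order in the IAO basis, by charge the IAO charge.

Let us put our eye on the four atoms C6, C9, N3 and O7 in the calculation: at 2% of the stretch of the path in which the bonds change the electronic energy at B3LYP-D3(BJ)/def2-SVP in the gas phase is 32.1 kcal/mol above the minimum at the reactant end of the path, with C9-N3 at 2.24 Å (bond order 0.04), C6-O7 at 2.32 Å (0.02), C9-O7 at 1.66 Å (0.81), C6-N3 at 1.46 Å (0.95).

Where does the transition state lie? The transition state lies at 49% of the stretch of the path in which the bonds change. The blind forecast that the transition state would be central holds: judged by how far the bond changes have come at the transition state, 50% on average (under 40% early, over 60% late), the transition state is central; the per cent of the stretch says where it lies on the way, which is another measure.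

Do the bonds change together or one after the other? Along the path C6-O7 lags behind C9-O7. C9-O7 is half changed at 32% of the stretch of the path in which the bonds change, and C6-O7 is half changed at 60% of that stretch. The blind forecast that the path would run in two stages does not hold: along the path the bonds change in one stage.

Now C9 and its two partners, N3 and O7. C9-O7 is further along than C9-N3 at the transition state. The blind forecast that C9-O7 would change before C9-N3 along the path has the numbers leaning for it: they put C9-O7 ahead, though not by enough on every measure for a firm call.

How high is the pass? The calculation gives a barrier of 96.8 kcal/mol in electronic energy above the minimum at the reactant end of the path at ωB97M-V/def2-TZVP//B3LYP-D3(BJ)/def2-SVP in the gas phase. Beside it stands a barrier of 95.7 kcal/mol in electronic energy above the minimum at the reactant end of the path at B3LYP-D3(BJ)/def2-SVP in the gas phase. The blind forecast of 50.0 kcal/mol for the barrier in electronic energy above the minimum at the reactant end of the path at B3LYP-D3(BJ)/def2-SVP in the gas phase came out 45.7 kcal/mol too low.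

On the far side of the pass, we look again at C6 and O7: at 96% of the stretch of the path in which the bonds change the electronic energy at B3LYP-D3(BJ)/def2-SVP in the gas phase is 27.9 kcal/mol above the minimum at the reactant end of the path, with C9-N3 at 1.54 Å (bond order 0.88), C6-O7 at 1.52 Å (0.91), C9-O7 at 2.34 Å (0.03), C6-N3 at 2.20 Å (0.05). Still, at 96% of that stretch the path is not yet at its end: the energy there lies 26.2 kcal/mol above the minimum at the product end of the path. The step has a 1.7 kcal/mol reaction energy in electronic energy between the minima at the two ends of the path at B3LYP-D3(BJ)/def2-SVP in the gas phase.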